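Reading the drawing of the step `C=[C:3]([CH2:7]N)[C@H:6](C)[CH:2]=O>>C=[C:3]=[CH:6]C.N[CH2:7][CH:2]=O`, C3 carries a terminal methylene group and an aminomethyl group whose carbon is C7, and its neighbour C6 carries a methyl group, a hydrogen and an aldehyde group whose carbon is C2. This step is classed by the bonds that change in it: a carbon-carbon bond forms, two carbon-carbon bonds break and a carbon-carbon single bond becomes a double bond; the other members are steps that start from one molecule, taken from two public data sets and computed anew, that share this pattern. Of a structure only the changing bonds, and which of them have an atom in common, decide on membership; 10 non-hydrogen atoms is the largest member's size. The starting material is one open-chain molecule, a primary amine and an aldehyde on the same skeleton, with C6 as its one stereocentre. As drawn, C7 and C2 are linked through C3 and C6. The new bond C7-C2 forms between the carbon bearing the amine and the aldehyde carbon. C6-C2 breaks, and C7-C3 breaks as well, in the same step. C6-C3 rises to a double bond. At the saddle point the reacting atoms C3, C6, C2 and C7 form a ring of four atoms. One molecule gives two. `C=[C:3]=[CH:6]C` is an allene: C3 now bears two double bonds, one to the terminal methylene carbon and one to C6, and C6 bears the methyl group and a hydrogen. In `N[CH2:7][CH:2]=O`, C7 bears the amine and C2 bears the oxygen and a hydrogen. The two barriers are taken from the minimum at the reactant end of the path; one level serves throughout, B3LYP-D3(BJ)/def2-SVP in the gas phase, for geometries and harmonic frequencies too; in this class one molecule passes through the saddle point. Vibrations keep half a quantum each even at absolute zero: the zero-point energy; its change on the way to the saddle point goes into the barrier. In electronic energy the barrier is 99.0 kcal/mol, with zero-point energy 95.2 kcal/mol: this step's correction comes to -3.8 kcal/mol. 406 steps of the class are counted: their median correction is -2.8 kcal/mol, and four of five run from -3.8 kcal/mol to -2.0 kcal/mol; this step's correction lies at the lower end of that range. Taking 2.8 kcal/mol off the electronic barrier of each of these steps gave the one with zero-point energy to within 1.0 kcal/mol in at least four cases in five: the margin to keep. Tried on this step: 99.0 kcal/mol with 2.8 kcal/mol taken off comes to 96.2 kcal/mol; the calculation gives 95.2 kcal/mol: 1.0 kcal/mol off, inside the margin.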